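Let us put the step on the board: `FC(Oc1c(-c2cc3c(C(C)(CC(=O)N3CC)C)cc2C)cc(C[CH:8]C)cc1)(F)F.O=C([CH:3]=[CH2:2])OC>>Cc1cc2C(C)(C)CC(=O)N(CC)c2cc1-c1c(OC(F)(F)F)ccc(c1)C[C@H:8](C)[CH2:2][CH:3]C(OC)=O`. We read the bonds off the drawing. C8-C2 is the one new bond, and nothing breaks as drawn. C2-C3 falls to a single bond. In kind, the step is an attack of a carbon radical on an alkene that bears an acceptor group.

Now we look at the neighbours of the reacting atoms. In the substrate, C8 is the radical carbon; it carries one hydrogen, a methyl group and a methylene that ties it to the aryl ring. In the methyl acrylate, C2 is the bare methylene end of the alkene, and C3 carries the ester group. In the product, the unpaired electron sits on C3, directly beside that ester group, and C8 has become a stereocentre.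

That leaves us with some open questions. How far apart are C8 and C2 at the saddle point? How much of its double bond has C2-C3 given up there? How high is the climb, and where does the step finish?

We take the geometry to begin with. The computation shows a C8-C2 length of 2.31 Å in the transition state, beside C2-C3 of length 1.35 Å at the saddle. To place that second distance, we set the two neighbouring pictures next to it: C2-C3 measuring 1.32 Å at the path's reactant end, against C2-C3 measuring 1.48 Å at the product end of the path. The new bond itself shows C8-C2 of length 1.54 Å in the path's last minimum.

Now we turn to the energies, with one word on their footing: the scale is gas-phase electronic energy, from the complex of the two partners. Behind energies and coordinates stands a neural network potential, OrbMol v2. So how high is the climb? The step has a barrier of 3.5 kcal/mol. And for the step as a whole, we write down a reaction energy of -28.1 kcal/mol, from start to end of the path. The barrier is counted from one arrangement and conformer of the partners, and a lower one may exist. The potential approximates ωB97M-V with def2-TZVPD.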